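Look at the drawing before anything else: `C=[N:4]/[CH:9]=[C:3](/O)[C:1]#N>>O[C:3]#[CH:9].C=[N:4][C:1]#N`. What sits on the reacting atoms? C3 carries a hydroxyl group and is bonded to C1, the carbon of a cyano group; C9 carries one hydrogen and is double-bonded to C3; N4, bonded to C9, is double-bonded to a methylene end. The steps classed with this one are steps that start from one molecule, taken from a public data set and computed anew; they share one pattern of bonds with it: a carbon-nitrogen bond forms, a carbon-carbon bond breaks, a carbon-nitrogen bond breaks and a carbon-carbon double bond becomes a triple bond. The class takes in which changing bonds share an atom and leaves out all else in a structure; in size the members go up to 10 non-hydrogen atoms.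

What kind of molecule is this, then? You are looking at one open chain that is an imine, an enol and a nitrile at once. Which bonds have to change? The cyano group passes from C3 to N4: C3-C1 breaks and N4-C1 forms. C9-N4 breaks too, and that cuts the chain into two molecules. C3-C9 becomes a triple bond. Where do you find the ring? At the saddle point, where the reacting atoms N4, C9, C3 and C1 form a ring of four atoms. And what is new in the products? In `[CH:9]#[C:3]O`, which is hydroxyacetylene, you now have the triple bond, with C3 bearing the hydroxyl group and C9 its hydrogen. In `C=[N:4][C:1]#N`, N4 bears the cyano group beside its methylene end.

On geometries from B3LYP-D3(BJ)/def2-SVP throughout: electronic energies in the gas phase, with barriers from the minimum at the reactant end of the path. The barrier of this step: 86.8 kcal/mol at B3LYP/def2-SVP; 86.0 kcal/mol at B3LYP-D3(BJ)/def2-SVP; the move, -0.8 kcal/mol. Eight of ten of the 56 steps of its class computed alike show a move between -1.1 kcal/mol and +0.5 kcal/mol, with a median of -0.1 kcal/mol: this step lies inside that span. A small median move, -0.1 kcal/mol: the allowance is what to mind; for a next step computed alike expect the barrier at B3LYP-D3(BJ)/def2-SVP within 1.0 kcal/mol of its barrier at B3LYP/def2-SVP plus the class's median: in the class itself that held for eight of ten or more of the steps. 0.8 kcal/mol is this step's miss with nothing added, 0.7 kcal/mol its miss with the median added (86.8 kcal/mol gives 86.7 kcal/mol, against 86.0 kcal/mol at B3LYP-D3(BJ)/def2-SVP); the second is within the allowance. This step is itself among the 56 steps counted.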